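The groups at the reacting atoms can be read directly from the drawing: in `FC(F)[C:2]#[N+:3][N-:7]c1ccccc1` a difluoromethyl group stands on C2 and a phenyl ring on N7, and in `C1C[C:8](=[O:1])C1` the carbonyl carbon C8 carries two methylene groups. Both methylene groups are members of a four-membered carbocycle. The whole step, with its labels, is `FC(F)[C:2]#[N+:3][N-:7]c1ccccc1.C1C[C:8](=[O:1])C1>>FC(F)[C:2]1=[N:3][N:7](c2ccccc2)[C:8]2(CCC2)[O:1]1`. The step drawn here, read from left to right, is a 1,3-dipolar cycloaddition of a nitrile imine to a carbonyl group.

In the drawn nitrile imine, C2 has a triple bond to N3, N3 bears a formal positive charge, and N7 bears a formal negative charge. The carbon attached to C2 carries two fluorine atoms and one hydrogen atom. On the other partner, C8 has a double bond to O1, and O1 carries no further substituent. Two bonds form in this step. C2-O1 joins the carbon end of the nitrile imine to the carbonyl oxygen, and N7-C8 joins the phenyl-bearing nitrogen to the carbonyl carbon. O1-C8 drops to a single bond, and C2-N3 is drawn as a double bond in the product, where N3 and N7 carry no formal charge. The product `FC(F)[C:2]1=[N:3][N:7](c2ccccc2)[C:8]2(CCC2)[O:1]1` contains a five-membered ring of C2, N3, N7, C8 and O1, with three heteroatoms among its members. C8 is a spiro centre in that structure, shared by this ring and the four-membered carbocycle.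

The zero of every barrier is the separated molecules; all barriers rest on electronic energies from B3LYP-D3(BJ)/def2-SVP; a solvent model enters by single points alone, on the geometries optimised in the gas phase. For this step the calculation gives a barrier of 4.7 kcal/mol in the gas phase and of 9.0 kcal/mol in a conductor-like polarizable continuum model of acetonitrile; the shift with the change of medium is +4.3 kcal/mol. Looking at all 54 counted steps of this class, the shifts centre on a median of +2.9 kcal/mol, with eight of ten inside +1.8 kcal/mol to +4.0 kcal/mol; this step belongs to those counted and lies above that span. Turning to a further step of this class, the barrier in the conductor-like model of acetonitrile is estimated as the one in the gas phase plus 2.9 kcal/mol, in most cases within 1.1 kcal/mol (so far does the span reach from its median); that margin is on the change of medium alone. For the step at hand, 4.7 kcal/mol plus 2.9 kcal/mol gives 7.6 kcal/mol; in the conductor-like model of acetonitrile the calculation finds 9.0 kcal/mol; the gap, 1.4 kcal/mol, lies outside the margin; without the 2.9 kcal/mol of the rule the gap is 4.3 kcal/mol.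

How often such an estimate holds was counted on some computed cases of the class; for further cases it may hold less often.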